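`CC/[C:4](N)=[NH+:6]/[CH-:3]O.C[CH3:2]`

Labels to keep straight: C3-C2, C4-H2 and C2-H2 are the bonds to sort out in `CC/[C:4](N)=[NH+:6]/[CH-:3]O.C[CH3:2]>>CC[CH:4](N)[NH:6][CH:3](O)[CH2:2]C`. In this step, as in every member of its class, a carbon-carbon bond forms, a carbon-hydrogen bond forms, a carbon-hydrogen bond breaks and a carbon-nitrogen double bond becomes a single bond; the members are steps that start from two molecules, all from a public data set and recomputed here. For the class it counts which bonds change and which of them share an atom, nothing else in the molecules; no member has more than 10 non-hydrogen atoms.

One molecule is `CC/[C:4](N)=[NH+:6]/[CH-:3]O`, neutral overall, with two formal charges on neighbouring atoms: plus on N6, minus on C3. N6 bears one hydrogen and stands between the two carbons that matter here, double-bonded to C4 and single-bonded to C3. C4 carries an ethyl group and an amino group. C3 carries a hydroxyl group and one hydrogen. The other molecule is ethane, `C[CH3:2]`: C2 is one of its two carbons, H2 is one of the three hydrogens on C2, and the second carbon is a methyl group on C2.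

Now the changes, all in the same step. C3-C2 forms, on the carbon with the formal minus. C2-H2 breaks. C4-H2 forms, on the other carbon attached to N6. C4-N6 drops to a single bond.

What is new in the product, `CC[CH:4](N)[NH:6][CH:3](O)[CH2:2]C`: both formal charges are gone. C3 now bears an ethyl group through C2, along with its hydroxyl group and hydrogen. C4 now bears the former H2, along with its ethyl and amino groups. N6 is a neutral amine nitrogen with single bonds to both carbons.

In this class two molecules meet at the saddle point; its barriers here are measured from the separated molecules, at B3LYP-D3(BJ)/def2-SVP, on that level's own geometries and harmonic frequencies, each gas ideal at 1 atm, 298.15 K. A Gibbs free energy of activation adds to the electronic barrier the changes in zero-point energy, thermal enthalpy and, times minus the temperature, entropy. This step has an electronic barrier of 30.2 kcal/mol; in free energy it stands at 38.1 kcal/mol: a correction of +7.9 kcal/mol. The entropy term alone comes to +10.4 kcal/mol: at the saddle point two molecules move as one unit, and free motion has turned into vibration. Over 64 counted steps of the class: a median correction of +9.7 kcal/mol, +8.0 kcal/mol to +11.4 kcal/mol for four in five; this step's correction lies under that range. On a further step of the class add 9.7 kcal/mol to the electronic barrier and keep a margin of 1.7 kcal/mol: that held in at least four of five counted steps. Here: 30.2 kcal/mol plus 9.7 kcal/mol makes 39.9 kcal/mol, against 38.1 kcal/mol computed: 1.8 kcal/mol apart, outside the margin.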